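`COc1ccc([CH:2]=[N+:3]=[N-:6])cc1.N#CC[C:1]#[CH:8]`

Notes for later, so I can rebuild this step from the drawing. Two bonds to make, C2-C1 and N6-C8, and none to break outright: `COc1ccc([CH:2]=[N+:3]=[N-:6])cc1.N#CC[C:1]#[CH:8]>>COc1ccc([C@@H:2]2[N:3]=[N:6][CH:8]=[C:1]2CC#N)cc1`.

Reactant side. In `COc1ccc([CH:2]=[N+:3]=[N-:6])cc1`, C2 carries one hydrogen and the para-methoxyphenyl ring and is double-bonded to N3, which holds the formal plus charge, while N6 at the tip holds the formal minus charge. In `N#CC[C:1]#[CH:8]`, the triple bond runs between C1 and C8: C8 is the terminal carbon with its hydrogen, and C1 carries the cyanomethyl group.

Product side. In `COc1ccc([C@@H:2]2[N:3]=[N:6][CH:8]=[C:1]2CC#N)cc1`, the atoms C2, N3, N6, C8 and C1 make up a five-membered ring. The methoxyphenyl ring and a hydrogen stay on C2, and the cyanomethyl group stays on C1. Both formal charges are gone from the drawing. C2-N3 drops to a single bond. C1-C8 goes from triple to double, as drawn. The methoxy group and the cyano group carry no bond that changes as drawn.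

As drawn, from left to right, this step is a 1,3-dipolar cycloaddition of a diazo compound to an alkyne.

Keep straight which end goes to which: C2, the carbon of the diazo unit, bonds to C1, the substituted alkyne carbon, and N6 bonds to the terminal C8.

Conventions for these notes. Energies are given in electronic energy at B3LYP-D3(BJ)/def2-SVP in the gas phase and a barrier is counted from the complex of the two partners, unless something else is named. Also, the bond orders are of Wiberg's kind, in the IAO basis.

Look at the pairs C2 and C1, N6 and C8.
3% into the stretch of the path in which the bonds change, the electronic energy at B3LYP-D3(BJ)/def2-SVP in the gas phase stands at 9.7 kcal/mol above the complex of the two partners; C2-C1 is 2.63 Å long (bond order 0.06), N6-C8 is 2.56 Å long (0.06).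

Where does the transition state lie? 33% of the stretch of the path in which the bonds change lies before the transition state.

How high does it stand? The calculation gives a 17.6 kcal/mol barrier at B3LYP-D3(BJ)/def2-SVP in the gas phase, in electronic energy, above the complex of the two partners. Beside that stands a 19.7 kcal/mol barrier at ωB97M-V/def2-TZVP//B3LYP-D3(BJ)/def2-SVP in the gas phase, in electronic energy, above the complex of the two partners.

And at the transition state, what do C2-C1 and N6-C8 look like? 33% into the stretch of the path in which the bonds change, the electronic energy at B3LYP-D3(BJ)/def2-SVP in the gas phase stands at 17.6 kcal/mol above the complex of the two partners; C2-C1 is 2.26 Å long (bond order 0.29), N6-C8 is 2.26 Å long (0.28).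

How far have the two forming bonds changed there, in bond order? At the transition state the two forming bonds stand, on average, at 27% of their change in bond order; under 40% counts as early and over 60% as late, so it is early; the per cent of the stretch measures something else, the place on the way.

The path has a single stage.

Now C2-C1 and N6-C8 on the other side of the transition state.
96% into the stretch of the path in which the bonds change, the electronic energy at B3LYP-D3(BJ)/def2-SVP in the gas phase stands at 34.8 kcal/mol below the complex of the two partners; C2-C1 is 1.56 Å long (bond order 0.96), N6-C8 is 1.58 Å long (0.98). From the point at 96% of that stretch the energy has 8.6 kcal/mol yet to fall to the minimum at the product end of the path. The step comes to a -43.4 kcal/mol reaction energy at B3LYP-D3(BJ)/def2-SVP in the gas phase, in electronic energy, between the minima at the two ends of the path.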